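`CO/[CH:4]=[CH:2]/[CH:7]=[CH2:8].C=CC(=O)[CH:3]=[CH2:1]`

Here is the ring of six atoms in which the bonds change, with C8, C7, C2 and C4 from the diene and C3 and C1 from one of the two alkene arms of the ketone `C=CC(=O)[CH:3]=[CH2:1]`. Around this ring, C8-C1 forms, C4-C3 forms, C7-C2 rises to a double bond, and C8-C7, C2-C4 and C1-C3 each drop to a single bond. Let us write the methoxy member out in full: `CO/[CH:4]=[CH:2]/[CH:7]=[CH2:8].C=CC(=O)[CH:3]=[CH2:1]>>C=CC(=O)[C@H:3]1[C@@H:4](OC)[CH:2]=[CH:7][CH2:8][CH2:1]1`.

Now the one change. The methoxy member has the diene `[CH2:8]=[CH:7]/[CH:2]=[CH:4]/OC`, the methyl member has the diene `[CH2:8]=[CH:7]/[CH:2]=[CH:4]/C`, and both take the same ketone. The group that differs sits on C4, an atom of the ring that gains a bond, namely C4-C3. C8, at the other end of the diene, bears no such group.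

So we have some questions for the board. What does this swap do to the barrier? What happens to the length of C4-C3 at the transition state, and what happens at C8-C1? How evenly do the two new bonds come in? Where does the step end?

We fix our terms for the energies: the level is ωB97M-V/def2-TZVP//B3LYP-D3(BJ)/def2-SVP in the gas phase and the energies are given in electronic energy, unless something else is named; a barrier is counted from the separated molecules. For the barrier, going from the methyl member to the methoxy member lowers the barrier in electronic energy above the separated molecules at ωB97M-V/def2-TZVP//B3LYP-D3(BJ)/def2-SVP in the gas phase by 1.4 kcal/mol, from 14.1 kcal/mol to 12.7 kcal/mol.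

Next we look at each transition state, with one more term on the board: by bond order is meant the Wiberg bond order in the IAO basis, at B3LYP-D3(BJ)/def2-SVP. We start at the carbon that carries the group, with C4-C3, and here C4-C3 at the transition state of the methyl member, 2.66 Å, is shorter than that bond at the transition state of the methoxy member, 2.75 Å. Turning to C8-C1, the two members are about the same in the C8-C1 distance and the mean share of their change in bond order that the two forming bonds have made, all at the transition state.

Within each member, which new bond has come further? At the transition state of the methoxy member, C4-C3 is less advanced than C8-C1, and at the transition state of the methyl member, C4-C3 is less advanced than C8-C1. How evenly do the bonds change? In the calculation, the synchronicity at the transition state of the methoxy member, 0.43, is smaller than that at the transition state of the methyl member, 0.56. And where on the path do these saddle points stand? The transition state is early in both members.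

Where does the step end? The reaction energy in electronic energy between the separate, relaxed molecules of the two sides at ωB97M-V/def2-TZVP//B3LYP-D3(BJ)/def2-SVP in the gas phase for the methyl member, -44.7 kcal/mol, is lower than that for the methoxy member, -41.6 kcal/mol. Beside these stands a second pair of barriers: the barrier in electronic energy above the separated molecules at B3LYP-D3(BJ)/def2-SVP in the gas phase for the methyl member, 7.0 kcal/mol, is higher than that for the methoxy member, 5.2 kcal/mol.

And the C4-C3 distance at the transition state, how does it go with the barrier in this pair?

In this pair the lower barrier in electronic energy above the separated molecules at ωB97M-V/def2-TZVP//B3LYP-D3(BJ)/def2-SVP in the gas phase goes with the longer C4-C3 distance at the transition state.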